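Let us stand at the board and read the reaction as drawn: `C[Si:7]Cl.C1CC1[SiH3:6]>>C[Si@@H:7](Cl)[SiH2:6]C1CC1`. On the left, Si7 carries a methyl group and a chlorine atom and nothing else. The partner carries a three-membered carbon ring. That ring stands on Si6, and Si6 also holds three hydrogens, one of them named H6. On the right, Si7 has four neighbours: the methyl group, the chlorine atom, Si6 and the former H6. Si6 keeps the ring and two hydrogens. So Si7-Si6 forms, Si7-H6 forms and Si6-H6 breaks: two bonds form and one breaks.

As drawn, from left to right, this step is an insertion of a silylene into the Si-H bond of a hydrosilane. The silylene in this step bears a chlorine atom on its silicon.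

Now we write down what is open. How high is the climb to the saddle point? What energy separates the two sides? And how far do those two numbers differ from level to level?

The saddle point and the minima on both sides were optimised at B3LYP-D3(BJ)/def2-SVP, and every other level we take up is a single point on those geometries. One convention for the board: unless something else is named, barriers are counted from the separated molecules and given in electronic energy, in the gas phase, at B3LYP-D3(BJ)/def2-SVP.

The geometry's own level has the first word, and the calculation finds a barrier of 4.2 kcal/mol at B3LYP-D3(BJ)/def2-SVP in the gas phase, in electronic energy, above the separated molecules. For the whole step, from the two reactants to `C[Si@@H](Cl)[SiH2]C1CC1`, we write down a -45.8 kcal/mol reaction energy at B3LYP-D3(BJ)/def2-SVP in the gas phase, in electronic energy, between the separate, relaxed molecules of the two sides.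

One more line goes on the board. At B3LYP-D3(BJ)/def2-SVP, in electronic energy, the D3(BJ) dispersion term lowers the barrier, counted from the separated molecules, by 5.7 kcal/mol.

Next we strike the term out and keep the basis set. This single point brings a barrier of 9.9 kcal/mol at B3LYP/def2-SVP//B3LYP-D3(BJ)/def2-SVP in the gas phase, in electronic energy, above the separated molecules. For the whole step we note a -39.7 kcal/mol reaction energy at B3LYP/def2-SVP//B3LYP-D3(BJ)/def2-SVP in the gas phase, in electronic energy, between the separate, relaxed molecules of the two sides.

Now the basis set changes. Here the calculation arrives at a barrier of 10.8 kcal/mol at B3LYP/6-31G(d)//B3LYP-D3(BJ)/def2-SVP in the gas phase, in electronic energy, above the separated molecules. Beside it on the board goes a -39.1 kcal/mol reaction energy at B3LYP/6-31G(d)//B3LYP-D3(BJ)/def2-SVP in the gas phase, in electronic energy, between the separate, relaxed molecules of the two sides. We hold this barrier up against the geometry's own level. In electronic energy in the gas phase, the change from B3LYP-D3(BJ)/def2-SVP to B3LYP/6-31G(d)//B3LYP-D3(BJ)/def2-SVP raises the barrier, counted from the separated molecules, by 6.6 kcal/mol.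

One further functional remains, with its own basis set. It yields a barrier of 4.0 kcal/mol at M06-2X/def2-TZVP//B3LYP-D3(BJ)/def2-SVP in the gas phase, in electronic energy, above the separated molecules. Its figure for the whole step is a -43.2 kcal/mol reaction energy at M06-2X/def2-TZVP//B3LYP-D3(BJ)/def2-SVP in the gas phase, in electronic energy, between the separate, relaxed molecules of the two sides. Once again we turn back to the geometry's own level. In electronic energy in the gas phase, the change from B3LYP-D3(BJ)/def2-SVP to M06-2X/def2-TZVP//B3LYP-D3(BJ)/def2-SVP moves the barrier, counted from the separated molecules, by 0.2 kcal/mol: the two values count as about the same.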